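Which bonds change in `CS[C:8](=[S:4])[O:2][c:9]1ccc(OC(C)=O)cc1>>CS[C:8]([S:4][c:9]1ccc(OC(C)=O)cc1)=[O:2]`, and what sits at the atoms that react?

C9-S4 forms and C9-O2 breaks: those are the two bonds that have to be made and broken. As drawn, from left to right, this step is a 1,3 shift of an aryl group from oxygen to sulfur in O-aryl thiono compounds.

Take the reactant, `CS[C:8](=[S:4])[O:2][c:9]1ccc(OC(C)=O)cc1`, atom by atom. Its carbon C8 has three partners: S4, O2 and the sulfur of a methylthio group. S4 is doubly bonded to C8 and has no other partner. O2 is singly bonded to C8 and singly bonded to C9, and it forms the bridge between C8 and the aromatic ring. C9 is one of the six carbons of a benzene ring and bears no hydrogen; both ring carbons beside it bear a hydrogen each. At the para position to C9, the ring carries an acetoxy group, an ester group joined to the ring through its oxygen.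

Now the product, `CS[C:8](=[O:2])[S:4][c:9]1ccc(OC(C)=O)cc1`, an isomer of the reactant with no formal charge on any atom, like the reactant. S4 is the bridge here, singly bonded to C8 and to C9. O2 has C8 as its one partner, as a carbonyl oxygen. Reading across the arrow, C9 passes from O2 to S4. O2-C8 rises to a double bond. C8-S4 drops to a single bond. On the product side, C8 is bonded to two sulfur atoms and one oxygen atom, and the aryl group is attached to the chain through sulfur.

All energies are electronic energies in the gas phase; both levels are run on one set of geometries, from B3LYP-D3(BJ)/def2-SVP; each reaction energy is taken between the reactant and the product, each at its lowest located minimum. The reaction energy of this step is -14.0 kcal/mol at M06-2X/def2-TZVP, -15.1 kcal/mol at ωB97M-V/def2-TZVP: the reaction energy shifts by -1.1 kcal/mol. For this class (253 counted steps), the median shift is -1.2 kcal/mol and eight of ten fall between -1.5 kcal/mol and -1.1 kcal/mol; this step, one of those counted, lies at the upper end of that span. For a further step in this class, the reaction energy at ωB97M-V/def2-TZVP is estimated as the one at M06-2X/def2-TZVP less 1.2 kcal/mol, usually to within 0.3 kcal/mol, as far as that span reaches from the median; it is the shift's spread that the margin measures: how near either level comes to the true value is another matter. For this step the rule yields -14.0 kcal/mol less 1.2 kcal/mol, that is -15.2 kcal/mol; the value computed at ωB97M-V/def2-TZVP is -15.1 kcal/mol, 0.1 kcal/mol away, inside the margin; if the 1.2 kcal/mol is left out, the gap comes to 1.1 kcal/mol.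

How often such an estimate holds was counted on some computed cases of the class; for further cases it may hold less often.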